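In `C[C@@:3]12[C@H](C=O)C[C@@H:7]([CH:6]=[N:5]1)[N:9]=[N:8]2>>C[C:3]1=[N:5][CH:6]=[CH:7]C[C@H]1C=O.[N:9]#[N:8]`, the bonds that have to break are C3-N8 and N9-C7. The step drawn here, read from left to right, is a retro-Diels-Alder loss of dinitrogen from the bicyclic adduct of an azine and an alkene. The reactant is a bicycle with C3 and C7 as its bridgeheads, joined by three bridges of two atoms each: N8 and N9, double-bonded to each other; N5 and C6, also double-bonded to each other; and a saturated pair of carbons, one a methylene next to C7, the other bearing a formyl group and bonded to C3. Any two bridges close a six-membered ring. C3 carries a methyl group and C7 carries one hydrogen. In the dinitrogen that departs, N8-N9 rises to a triple bond. The other product is a six-membered ring, in which C3-N5 rises to a double bond, C6-N5 drops to a single bond, and C7-C6 rises to a double bond. C3 now has three neighbours, the methyl carbon, N5 and the formyl-bearing carbon, and C7 has two heavy-atom neighbours, C6 and the methylene carbon. Both barriers are electronic energies in the gas phase, counted from the reactant at its lowest located minimum, on geometries from B3LYP-D3(BJ)/def2-SVP. This step's barrier reads 6.7 kcal/mol at B3LYP/def2-SVP and 6.9 kcal/mol at B3LYP-D3(BJ)/def2-SVP, a move by +0.2 kcal/mol. Among the 376 steps of its class computed alike the median move is +0.3 kcal/mol; between +0.1 kcal/mol and +0.6 kcal/mol lie eight of ten: this step lies inside that span. From B3LYP/def2-SVP to B3LYP-D3(BJ)/def2-SVP the class hardly moves in the median, by +0.3 kcal/mol; a next step of this class computed alike is best given the allowance: 0.3 kcal/mol around its barrier at B3LYP/def2-SVP with the median added, which held for eight of ten or more of the counted steps. This step's own barriers, 6.7 kcal/mol at B3LYP/def2-SVP and 6.9 kcal/mol at B3LYP-D3(BJ)/def2-SVP, differ by 0.2 kcal/mol; once the median is added the distance is 0.1 kcal/mol (the sum: 7.0 kcal/mol): within the allowance. This step is one of the 376 steps counted.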